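What sits on the reacting atoms, as drawn? Take the acetoxymethyl member, `Fc1ccc([N:1]=[N+:3]=[N-:5])cc1.CC(=O)OCC[C:7]#[CH:6]>>CC(=O)OCC[c:7]1[n:5][n:3][n:1](-c2ccc(F)cc2)[cH:6]1`. The azide `[N-:5]=[N+:3]=[N:1]c1ccc(F)cc1` carries a fluorophenyl ring on N1, and N5 is its open end. The alkyne `[CH:6]#[C:7]CCOC(C)=O` has a hydrogen on C6 and a chain on C7. Two bonds form, N1-C6 and N5-C7. The product `CC(=O)OCCc1cn(-c2ccc(F)cc2)nn1` has a five-membered ring.

What has been changed? The (methoxycarbonyl)methyl member uses the same azide with the alkyne `[CH:6]#[C:7]CCC(=O)OC`. In the acetoxymethyl member, the chain on C7 runs through two methylene groups to the oxygen of an acetate. In the (methoxycarbonyl)methyl member, the same two methylene groups lead to the carbonyl carbon of a methyl ester. Does the change touch a reacting atom? It stands neither on one nor next to one.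

What could the structures alone tell about the barriers? The forecaster reasoned that neither tail would conjugate with the triple bond. It reasoned that each tail would act on C7 only by induction. The forecaster thought the acetoxy oxygen should pull a touch more density from the alkyne than the ester carbonyl carbon. That pull would nudge the barrier upward if the azide acted partly as the electrophile, and it would do the opposite for the nucleophilic component. The forecaster judged these effects tiny and partly opposing. The forecaster concluded that the two barriers would be the same.

Unless the sentence names something else, read every energy as electronic energy at ωB97M-V/def2-TZVP on geometries from B3LYP-D3(BJ)/def2-SVP in the gas phase and every barrier as measured from the separated molecules. The blind forecast that the two barriers would come out about the same does not hold: the barrier in electronic energy above the separated molecules at ωB97M-V/def2-TZVP//B3LYP-D3(BJ)/def2-SVP in the gas phase for the acetoxymethyl member, 18.1 kcal/mol, is lower than that for the (methoxycarbonyl)methyl member, 19.7 kcal/mol. As for the size of the difference, the blind forecast of 0.3 kcal/mol for the gap between the two barriers in electronic energy above the separated molecules at ωB97M-V/def2-TZVP//B3LYP-D3(BJ)/def2-SVP in the gas phase came out 1.3 kcal/mol too small. The barrier in electronic energy above the separated molecules at ωB97M-V/def2-TZVP//B3LYP-D3(BJ)/def2-SVP in the gas phase of the acetoxymethyl member lies 1.6 kcal/mol below that of the (methoxycarbonyl)methyl member.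

What has to be known next is how each transition state is built. The chain hangs on C7. The bond to ask about is N5-C7, and with it N1-C6. How long are they? N1-C6 at the transition state of the acetoxymethyl member, 2.16 Å, and N5-C7, 2.17 Å, are about the same. And in the other member? N1-C6 at the transition state of the (methoxycarbonyl)methyl member, 2.16 Å, and N5-C7, 2.17 Å, are about the same.

Distance is one measure of a forming bond. For a second measure, the bond orders are of Wiberg's kind, in the IAO basis, at B3LYP-D3(BJ)/def2-SVP. How far has each bond come? N1-C6 and N5-C7 are about equally far along at the transition state of the acetoxymethyl member, and at the transition state of the (methoxycarbonyl)methyl member, N1-C6 and N5-C7 are about equally far along. Across the pair, the two members are about the same in the N1-C6 distance, the N5-C7 distance, the share of its change in bond order that N1-C6 has made and the share of its change in bond order that N5-C7 has made, all at the transition state.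

Where on the path do these saddle points stand? The transition state is early in both members. And where does the step end? The reaction energy in electronic energy between the separate, relaxed molecules of the two sides at ωB97M-V/def2-TZVP//B3LYP-D3(BJ)/def2-SVP in the gas phase for the (methoxycarbonyl)methyl member, -72.6 kcal/mol, and that for the acetoxymethyl member, -73.4 kcal/mol, are about the same.

One question remains: what does the method used for the geometries give by itself? The barrier in electronic energy above the separated molecules at B3LYP-D3(BJ)/def2-SVP in the gas phase for the (methoxycarbonyl)methyl member, 13.3 kcal/mol, is higher than that for the acetoxymethyl member, 11.5 kcal/mol.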